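The groups on the reacting atoms can be read straight off the drawing: `COC[NH2+:1][BH3-:3].C[C@@H](Br)[CH:9]=[O:8]>>COC[NH:1][BH2:3].C[C@@H](Br)[CH2:9][OH:8]`. N1 carries a methoxymethyl group and two hydrogens, one of them H1, and it is bonded to B3. That boron carries three hydrogens, one of them H3. C9 is an aldehyde carbon, double bonded to O8, and the carbon next to it bears a bromine and a methyl group. Partner A is `[BH3-:3][NH2+:1]COC`, which bears H1, N1, B3 and H3, and partner B is `C[C@@H](Br)[CH:9]=[O:8]`, which bears O8 and C9. The step drawn here, read from left to right, is a transfer of two hydrogens from an amine borane to a carbonyl group.

On the right of the drawing, the former H1 sits on O8, the former H3 sits on C9, and N1 and B3 are still joined. Two bonds have to form, H1-O8 and H3-C9, and two have to break, H1-N1 and B3-H3. C9-O8 drops to a single bond.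

The forecaster reasoned that the bromine would pull electron density away from C9 and make that carbon a readier target for H3. It reasoned that the methoxymethyl group would pull electron density from N1 and make H1 easier to pass to O8. The forecaster judged that the barrier would be lower than for a simple unactivated aldehyde. The forecaster thought that the hydride would be the driving event. Negative charge gathering on O8 as C9 pyramidalizes should then pull H1 across. B3-H3 should be clearly stretched at the transition state, with H1 still largely on N1 and H1-O8 still long. The forecaster concluded that B3-H3 would be further along than H1-O8.

Now for the structure at the top of the path. The optimised saddle point has 1.42 Å for H1-O8 and 1.42 Å for H3-C9 and 1.12 Å for H1-N1 and 1.36 Å for B3-H3 at the transition state. The forecast of 1.60 Å for H1-O8 proved 0.18 Å too long. On the boron side, the forecast of 1.40 Å for B3-H3 proved 0.04 Å too long, which counts as a hit. For comparison, the two bonds that break start out with an H1-N1 distance of 1.03 Å at the reactant end of the path and a B3-H3 distance of 1.23 Å.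

The bond orders are of Wiberg's kind, in the IAO basis and the charges are IAO charges, at B3LYP-D3(BJ)/def2-SVP. How far has each bond come? H1-O8 has made 25% of its change in bond order at the transition state, and B3-H3 has made 44% of its change in bond order. For the other pair, H3-C9 has made 42% of its change in bond order, and H1-N1 has made 24% of its change in bond order. The blind forecast that B3-H3 would be further along than H1-O8 at the transition state holds: B3-H3 is further along than H1-O8 at the transition state. The hydrogen on nitrogen gets its own look: at the transition state, H1-O8 and H1-N1 are about equally far along, and along the path H1-O8 and H1-N1 change together. The heavy-atom links at the reacting centres show a bond order of 1.44 for C9-O8 at the transition state and a bond order of 0.90 for B3-N1.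

Where does that place the saddle point between the two ends? On average the four forming and breaking bonds stand at 34% of their change in bond order, and this is an early transition state. The path has a single stage, and the saddle point has a single imaginary frequency of 614i cm-1. What moves in that mode? H3-C9 makes up 53% of the stretching of the four forming and breaking bonds in the imaginary mode, while H1-N1 makes up 9% of the stretching of the four forming and breaking bonds in the imaginary mode.

Which pair of frontier orbitals lies closer in energy? The gap from the HOMO of partner A to the LUMO of partner B at B3LYP-D3(BJ)/def2-SVP, 6.1 eV, is smaller than the gap from the HOMO of partner B to the LUMO of partner A at B3LYP-D3(BJ)/def2-SVP, 8.1 eV.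

Now the height of the step. The level is ωB97M-V/def2-TZVP//B3LYP-D3(BJ)/def2-SVP in the gas phase, the energies are given in electronic energy and a barrier is counted from the complex of the two partners, unless something else is named. The calculation gives a 9.9 kcal/mol barrier at ωB97M-V/def2-TZVP//B3LYP-D3(BJ)/def2-SVP in the gas phase, in electronic energy, above the complex of the two partners. The blind forecast of 13.0 kcal/mol for the barrier in electronic energy above the complex of the two partners at ωB97M-V/def2-TZVP//B3LYP-D3(BJ)/def2-SVP in the gas phase proved 3.1 kcal/mol too high. Where does the step end? The two products come in with a reaction energy of -24.3 kcal/mol at ωB97M-V/def2-TZVP//B3LYP-D3(BJ)/def2-SVP in the gas phase, in electronic energy, between the minima at the two ends of the path.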